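Nothing may be taken on trust here, so the drawing comes first: `C=[CH:4][N:9]=O.C[NH:6]N>>C[N:6](N)[N:9]=O.C=[CH2:4]`. In `C=[CH:4][N:9]=O`, C4 is joined by its double bond to a methylene end, and N9, bonded to C4, carries a doubly bonded oxygen. In `C[NH:6]N`, N6 carries a methyl group, an amino group and H6. What has to change for the right-hand side to appear? Four bonds are involved: N6-H6 breaks, H6-C4 forms, C4-N9 breaks and N6-N9 forms. The products are `C[N:6](N)[N:9]=O` and `C=[CH2:4]`. At the saddle point the reacting atoms H6, C4, N9 and N6 form a ring of four atoms.

Where was that saddle point found? It and the minima on both sides were optimised at B3LYP-D3(BJ)/def2-SVP in the gas phase, and every other level here is a single point on those geometries. That leaves open questions. How high is the barrier at the level of the optimisation? What do the other levels give for the same structures? And what sign does the reaction energy carry at each of them?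

Before any number, the convention: the level is B3LYP-D3(BJ)/def2-SVP in the gas phase and the energies are given in electronic energy, unless something else is named; a barrier is counted from the separated molecules. The optimised structures carry a barrier of 45.5 kcal/mol in electronic energy above the separated molecules at B3LYP-D3(BJ)/def2-SVP in the gas phase. A single point on them brings a barrier of 50.1 kcal/mol in electronic energy above the separated molecules at B3LYP/def2-SVP//B3LYP-D3(BJ)/def2-SVP in the gas phase. Does that number stand alone? The next single point brings a barrier of 62.6 kcal/mol in electronic energy above the separated molecules at M06-2X/def2-TZVP//B3LYP-D3(BJ)/def2-SVP in the gas phase. The remaining one gives a barrier of 61.4 kcal/mol in electronic energy above the separated molecules at ωB97M-V/def2-TZVP//B3LYP-D3(BJ)/def2-SVP in the gas phase.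

And the two sides of the reaction? The calculation yields a -15.4 kcal/mol reaction energy in electronic energy between the separate, relaxed molecules of the two sides at B3LYP-D3(BJ)/def2-SVP in the gas phase. Beside it stands a -15.0 kcal/mol reaction energy in electronic energy between the separate, relaxed molecules of the two sides at B3LYP/def2-SVP//B3LYP-D3(BJ)/def2-SVP in the gas phase. Next comes a -11.5 kcal/mol reaction energy in electronic energy between the separate, relaxed molecules of the two sides at M06-2X/def2-TZVP//B3LYP-D3(BJ)/def2-SVP in the gas phase. The fourth value is a -11.8 kcal/mol reaction energy in electronic energy between the separate, relaxed molecules of the two sides at ωB97M-V/def2-TZVP//B3LYP-D3(BJ)/def2-SVP in the gas phase.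

One thing is still to be pinned down: how far does each barrier lie from the one at the level of the optimisation? Taking the levels in the same order, in electronic energy in the gas phase, the change from B3LYP-D3(BJ)/def2-SVP to B3LYP/def2-SVP//B3LYP-D3(BJ)/def2-SVP raises the barrier, counted from the separated molecules, by 4.6 kcal/mol. What of the next? In electronic energy in the gas phase, the change from B3LYP-D3(BJ)/def2-SVP to M06-2X/def2-TZVP//B3LYP-D3(BJ)/def2-SVP raises the barrier, counted from the separated molecules, by 17.1 kcal/mol. And the remaining one? In electronic energy in the gas phase, the change from B3LYP-D3(BJ)/def2-SVP to ωB97M-V/def2-TZVP//B3LYP-D3(BJ)/def2-SVP raises the barrier, counted from the separated molecules, by 15.9 kcal/mol.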